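I set the step down before anything else: `C[N:8]([C@H]1CS[C@](C#N)(c2cc(Cl)cc(c2)Cl)SC1)C.c1(F)ccc([CH2:3][Br:9])cc1>>Fc1ccc([CH2:3][N+:8](C)(C)[C@H]2CS[C@@](SC2)(c2cc(cc(Cl)c2)Cl)C#N)cc1.[Br-:9]`.

The forecaster's first thought was that the lone pair on N8 would attack C3 from the back side. Bromide should leave in the same act. The change drawn is an SN2 attack on an alkyl halide by a tertiary amine.

I follow the barrier argument one step at a time. The forecaster reasoned that two neutral partners would become a charge-separated pair. It reasoned that only the attraction within that pair would stabilise the new charge. The forecaster expected this to push the barrier up.

Then come the reasons for a smaller climb. Bromide should be a good leaving group. The benzylic carbon should let the ring spread charge. The nitrogen should be fairly basic and polarisable. The large substrate should add polarisability as well.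

Next come the reasons for a bigger climb. The forecaster thought the two methyl groups and the secondary ring carbon on N8 would hinder attack. It thought the ring and its sulfur atoms would hinder the approach too. The forecaster judged that the cyano and dichlorophenyl groups were distant and would reduce nucleophilicity only slightly. The forecaster concluded with one figure for the barrier.

I turn to the forecast geometry. The forecaster pictured a strongly ionic transition state with much of the carbon-bromine stretching done. It reasoned that N8-C3 should stay loose because of the benzylic centre and the groups on nitrogen.

That closes the forecast. Now I need real numbers.

The neural network potential OrbMol v2 yielded both geometries and energies. I fix the frame: the zero is the two partners' complex, in gas-phase electronic energy, if nothing else is said.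

How high is the step? The computation shows a barrier that comes to 30.9 kcal/mol. The blind forecast of 17.0 kcal/mol for the barrier turned out 13.9 kcal/mol too low. The path started from one initial conformer.

I commit to that figure and move to the bonds. One definition comes in here: Wiberg bond orders and charges were taken from GFN2-xTB. The saddle point has N8-C3 with a bond order of 0.37 at the saddle and C3-Br9 with a bond order of 0.43. The same structure has an angle N8-C3-Br9 of 160° at the transition state.

Now the lengths. I take the bond that breaks. The reactant has C3-Br9 of length 1.96 Å at the path's reactant end. The saddle point has C3-Br9 of length 2.62 Å at the saddle. The forecast of 2.55 Å for C3-Br9 lay 0.07 Å too short.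

One bond remains, the one that forms. The product has N8-C3 of length 1.54 Å at the product end of the path. The computed saddle point shows N8-C3 measuring 1.94 Å at the transition state. The forecast of 2.08 Å for N8-C3 came out 0.14 Å too long. The potential stands in for ωB97M-V with def2-TZVPD.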